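`[CoH:1]<-1(<-[C-]#[O+])(<-[P:2](C)(C)C)(<-[C-]#[O+])<-[CH:5](Oc2ccccc2O[C@@H](C)C2=NCCN2)=[CH2:3]1`

Both sides of the step keep the same tail on C5: an aryloxy group whose benzene ring carries a second oxygen, which leads to a carbon with a methyl group and a five-membered ring with two nitrogens. The step, with its atom labels, is `[CoH:1]<-1(<-[C-]#[O+])(<-[P:2](C)(C)C)(<-[C-]#[O+])<-[CH:5](Oc2ccccc2O[C@@H](C)C2=NCCN2)=[CH2:3]1>>[Co:1]([C@H:5]([CH3:3])Oc1ccccc1O[C@H](C1NCCN=1)C)(<-[C-]#[O+])(<-[P:2](C)(C)C)<-[C-]#[O+]`.

The change drawn is an insertion of an alkene into a cobalt-hydrogen bond that gives the branched alkyl. The ligands of Co1 at the start include trimethylphosphine and two carbon monoxide ligands. The remaining places on Co1 go to H1 and to the alkene, held side-on through C5 and C3; C5 bears the aryloxy group, and C3 is the terminal carbon of the alkene. A neural network potential named OrbMol v2 gave coordinates and energies; OrbMol v2 aims to copy ωB97M-V/def2-TZVPD, and a small network trained at that level on similar steps corrected energies and geometries alike.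

The atoms in motion are H1, C3 and C5. C3-H1 forms while Co1-H1 and Co1-C3 turn into an agostic contact. After the step C5 is bonded to Co1, to the aryloxy oxygen and to C3, and C3 with H1 is a methyl group.

The drawing leaves several questions open. How does the alkene lie against the Co1-H1 bond on the way to the saddle point? At the start the alkene lies across the line from Co1 to H1, and at the transition state it is still partly turned. Where does the phosphine sit relative to H1 on the two sides? At the start P2 stands opposite H1 on Co1, and at the end it stands beside H1. What becomes of the contact between Co1 and the new methyl group? At the end H1 and C3 are held by Co1 in an agostic contact, which the drawing leaves out. Which spin state does the complex take? All three points were treated as singlets. How many ligand arrangements enter the account? One arrangement of the ligands was computed. What of the carbon-nitrogen double bond in the five-membered ring and the other sites? No other reactive group of the molecule was tested.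

The lengths around the moving hydrogen come first. Before the step Co1-H1 is 1.46 Å, at the transition state 1.49 Å, after the step 1.77 Å. Co1-C3 passes from 2.05 Å before the step to 2.08 Å at the saddle and to 2.21 Å after the step. At the transition state C3-H1 is 1.60 Å, after the step 1.15 Å. The alkene and the phosphine complete the geometry. At the saddle point C5-C3 comes to 1.41 Å; it is 1.39 Å before the step and 1.50 Å after the step. Co1-C5 is 2.04 Å at the saddle and 1.93 Å after the step, and the angle C5-Co1-H1 is 85° at the saddle point. Co1-P2 moves from 2.21 Å before the step to 2.19 Å in the transition state and to 2.17 Å after the step.

What does the passage cost in energy? The scale is gas-phase electronic energy, from the first minimum. The step has a 9.1 kcal/mol barrier. The path was followed from one starting conformer. The end minus the start is 0.5 kcal/mol, too little to call one the lower. Zero-point energy is missing from the electronic energies, while a hydrogen moves in this step. The drawing fixed which carbon ends on cobalt, and the calculation did not choose it.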